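How does the ether in `CCO/[CH:5]=[CH:7]\[O:8][CH2:3]/[CH:6]=[CH:1]/C>>CCO[C@@H:5]([C@H:1](C)[CH:6]=[CH2:3])[CH:7]=[O:8]` become an aldehyde, and how high is the barrier on the way?

Start with the bonds that have to be made and broken. C5-C1 forms and O8-C3 breaks. The other four changes are double bonds shifting along the same chain of atoms.

Walk along the reactant from its ethoxy end. The ethoxy oxygen is attached to C5, C5 is double-bonded to C7, C7 is singly bonded to O8, O8 is singly bonded to the methylene carbon C3, C3 is singly bonded to C6, and C6 is double-bonded to C1, which carries a methyl group. So O8-C3 is the middle bond of the chain C5, C7, O8, C3, C6, C1, and the new bond C5-C1 joins the two ends of that chain. As drawn, the ethoxy group and O8 stand cis across C5-C7, and C3 and the methyl group stand trans across C6-C1.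

Now take the chain bond by bond. C5 takes a new bond to C1, and C5-C7 drops to a single bond. C7-O8 rises to a double bond, and C7 becomes the aldehyde carbon. At the other end, C6-C1 drops to a single bond and C3-C6 rises to a double bond. As O8-C3 breaks, C3 becomes the methylene end of a vinyl group on C1.

The product carries on C5 the ethoxy group, a hydrogen, the aldehyde carbon C7 and C1. Its C1 carries a hydrogen, the methyl group, the vinyl group and C5, so C5 and C1 are neighbouring stereocentres as drawn. No atom enters or leaves, and reactant and product are isomers.

At the transition state the reacting atoms form a ring of six atoms, in the shape of a boat. What remains is the height of that pass.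

Each number in a solvent rests on single points at the gas-phase geometries, in electronic energy at B3LYP-D3(BJ)/def2-SVP, and is set against the gas phase; the barrier is counted from the minimum at the reactant end of the path; up to 0.5 kcal/mol counts as about the same. The calculation gives the rearrangement a barrier of 26.0 kcal/mol in the gas phase. In the conductor-like model acetonitrile lowers the barrier by 0.9 kcal/mol and toluene lowers it by 0.5 kcal/mol: the second counts as about the same as in the gas phase. In SMD acetonitrile lowers the barrier by 0.5 kcal/mol and toluene lowers it by 0.5 kcal/mol: both count as about the same as in the gas phase. For each solvent the two continuum models, the conductor-like one and SMD, give barriers within 0.5 kcal/mol of each other. The charges are IAO charges. The labelled atoms are C5, C7, O8, C3, C6 and C1, the chain of the ether as drawn: at them C5-C1 forms, O8-C3 breaks, C7-O8 rises to a double bond, C3-C6 rises to a double bond, C5-C7 drops to a single bond and C6-C1 drops to a single bond. The labelled atoms bear 0.28 e more charge, whatever its sign, at the transition state than at the reactant end of the path. Of every 100 steps computed alike whose labelled atoms bear over 0.10 e more charge, signs aside, at the transition state, acetonitrile in the conductor-like model lowers the barrier in 64, leaves it about the same in 21 and raises it in 15: this step is one of the 64 with the lower barrier; in SMD acetonitrile leaves this step's barrier about the same. For steps of this kind the more reliable ωB97M-V/def2-TZVP puts the gas-phase barrier about 6 kcal/mol higher than B3LYP-D3(BJ)/def2-SVP does, which would make it about 32 kcal/mol for this step.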